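Let us stand at the board and read the cation as drawn, `[OH+]=C([CH:2]=[CH2:1])[C:7](OC(F)(F)F)=[CH2:9]`. In the middle of the chain sits a carbon bearing an oxygen with one hydrogen, and the formal positive charge is on that oxygen. Two arms hang from this carbon. One arm is a plain vinyl group: C2 is attached to the middle carbon, and C1 is its methylene end. The other arm is also a vinyl group, but its inner carbon, C7, carries the trifluoromethoxy group, and C9 is its methylene end. So the two arms end in methylene carbons, C1 and C9, and these are the atoms we watch.

Now the other side of the arrow, `OC1=[C:7](OC(F)(F)F)[CH2:9][CH2:1][CH+:2]1`. This product is a five-membered ring. The new bond is C1-C9. C1-C2 drops to a single bond, and C7-C9 drops to a single bond as well, as does the double bond between the middle carbon and its oxygen. The carbon bearing the hydroxyl group is drawn with a double bond to C7, and the formal positive charge now stands on C2, which carries one hydrogen.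

That gives us our questions. How high is the barrier to joining the two methylene ends? Where on the path does the transition state lie? How far has the new bond come, and in how many stages do the bonds change?

We need two conventions on the board before we start. The charges are IAO charges and the bond orders are of Wiberg's kind, in the IAO basis. Energies are given in electronic energy at B3LYP-D3(BJ)/def2-SVP in the gas phase, unless something else is named, and a barrier is counted from the minimum at the reactant end of the path.

Take the two methylene ends at the reactant end of the stretch. At 4% of the stretch of the path in which the bonds change the electronic energy at B3LYP-D3(BJ)/def2-SVP in the gas phase is 7.4 kcal/mol above the minimum at the reactant end of the path, with C1-C9 at 2.68 Å (bond order 0.10).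

Now we walk on along the path to the top of the climb and ask where it lies. The transition state comes at 47% of the stretch of the path in which the bonds change. The climb to that saddle point comes out as a barrier in electronic energy above the minimum at the reactant end of the path at B3LYP-D3(BJ)/def2-SVP in the gas phase that comes to 15.6 kcal/mol, beside a barrier in electronic energy above the minimum at the reactant end of the path at ωB97M-V/def2-TZVP//B3LYP-D3(BJ)/def2-SVP in the gas phase that comes to 15.6 kcal/mol.

How should we place this saddle point between the two structures on the board? Judged by how far the bond changes have come, the transition state is early. We stay with the new bond for a moment. C1-C9 is half changed at 56% of the stretch of the path in which the bonds change.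

What about the number of stages we asked about? Along the path the bonds change in one stage.

That leaves the product end of the stretch, where the ring closes, and we look once more at the gap between the two methylene carbons. At 98% of the stretch of the path in which the bonds change the electronic energy at B3LYP-D3(BJ)/def2-SVP in the gas phase is 8.1 kcal/mol below the minimum at the reactant end of the path, with C1-C9 at 1.60 Å (bond order 0.94).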